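`COC(OC)[N:6]([CH:5]=[O:4])[Si:9](C)(C)C`

Notes on the silyl step, read straight off the drawing. On N6 of the reactant sit three groups: a trimethylsilyl group through Si9, a formyl group through C5, and a dimethoxymethyl group, whose carbon carries two methoxy groups and one hydrogen. C5 holds one hydrogen and is drawn double to O4, and O4 is a terminal oxygen in the reactant. Both structures are drawn neutral, with no formal charge on any atom. The whole reaction as drawn: `COC(OC)[N:6]([CH:5]=[O:4])[Si:9](C)(C)C>>COC(OC)/[N:6]=[CH:5]/[O:4][Si:9](C)(C)C`.

The step drawn here, read from left to right, is a 1,3-shift of a silyl group from nitrogen to oxygen.

Now the bookkeeping, atom by atom. Si9 starts on N6 and ends on O4, and its three methyl groups stay on it the whole way. Si9-O4 forms and Si9-N6 breaks: one new bond and one lost bond, both at the same silicon. The atoms N6, C5 and O4 make up the chain across which the silyl group moves, with Si9 at the nitrogen end of that chain in the reactant and at the oxygen end in the product. Inside the chain the drawing moves the double bond along by one position: N6-C5 rises to a double bond, and C5-O4 drops to a single bond.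

Reading the product the same way, N6 now has two neighbours, C5 and the dimethoxymethyl carbon. O4 also has two neighbours, C5 and Si9. C5 keeps its hydrogen on both sides of the arrow. Counting atoms on the two sides gives the same list, which makes the product an isomer of the reactant: nothing leaves and nothing comes in. The groups around the reacting atoms are the same on both sides as well. The dimethoxymethyl group stays on N6, with both methoxy groups in place on its carbon, the hydrogen stays on C5, and the methyl groups stay on Si9. The drawn changes are confined to the four atoms Si9, N6, C5 and O4.

A bond's progress is the share made of its change in Wiberg bond order from end to end of the path; the energies, electronic, in the gas phase, at B3LYP-D3(BJ)/def2-SVP, count from the minimum at the reactant end of the path. This step's barrier is 21.0 kcal/mol and its reaction energy +3.9 kcal/mol. The saddle point has Si9-O4 at 2.00 Å (bond order 0.41) and Si9-N6 at 2.09 Å (bond order 0.42). At the saddle point the two forming and breaking bonds have come 51% of their way on the mean; its class, 162 steps computed alike, has a median of 52%, with eight of ten from 48% to 54%: this step lies inside that span. Halved at the median of their reaction energies, +4.6 kcal/mol, these steps show a median of 50% at the saddle points of the less uphill half and of 53% in the other half: 3 points apart, the less uphill half the less far along, but step by step the tie is weak (a correlation of +0.47 between reaction energy and progress; under +0.50): in this class the two halves do not part clearly; this step is of the less uphill half. Three classes computed alike, in the order of their median reaction energies, each with that median and with the median of how far the bonds have come at its saddle points: 223 steps of the kind a Curtius rearrangement: -47.6 kcal/mol, 34%; 2,211 steps of the kind a Claisen-type [3,3]-sigmatropic rearrangement of an allyl vinyl or allyl aryl ether, sulfide or amine: -16.3 kcal/mol, 44%; this step's own class, 162 steps: +4.6 kcal/mol, 52%. On a next step of this step's class allow for 4 points to either side of the class's median: eight of ten or more of its steps lie within that. At the more reliable ωB97M-V/def2-TZVP the median reaction energy for the Curtius rearrangement would be about -56 kcal/mol in place of -47.6 kcal/mol.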